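Faced with `c1cccc(C/[N+](=C/c2cc3ccc(cc3n[c:2]2[Cl:3])OC)[O-])c1.c1[n-:8]ncc1>>c12n[c:2](c(cc1ccc(c2)OC)/C=[N+](/Cc1ccccc1)[O-])-[n:8]1cccn1.[Cl-:3]`, the forecaster reasoned that C2 would be activated, since the neighbouring ring nitrogen could take up negative charge. In kind, the step is an attack by an anion on a halogen-bearing aromatic carbon.

The substrate is a quinoline with a methoxy group on its benzo ring and a nitrone side chain on the ring carbon beside C2. Cl3 stands on C2. The pyrazolide is a five-membered ring with two neighbouring nitrogen atoms. Its negative charge is drawn on N8. Between the two sides of the drawing, C2-N8 forms and C2-Cl3 breaks, which leaves chloride.

The forecaster thought the nitrone carbon would withdraw electrons too. It reasoned that a stabilized anion like the pyrazolide would gain little from the new bond until the chloride had begun to depart. It expected the transition state to be fairly advanced in both bonds. The forecaster expected C2-N8 to fall short of a finished bond, and C2-Cl3 should be clearly stretched. For the energy, the forecaster assumed that the attraction between the partners would be partly given up before the transition state. The forecaster judged that a reactive anion and an activated ring would keep the barrier down, while a delocalized nucleophile should raise it.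

How large is the barrier? To read the energies here, counting starts at the partners' complex, in gas-phase electronic energy, if nothing else is said. A neural network potential named OrbMol v2 provided energies and structures. The calculation arrives at a 16.4 kcal/mol barrier, and the blind guess of 15.0 kcal/mol for the barrier lies 1.4 kcal/mol under the calculated value. The step as a whole has a reaction energy of -29.8 kcal/mol, from start to end of the path, the products lying together as one complex. The path started from one starting conformer.

Turning to the charges and the bonds, Wiberg bond orders and charges are those of GFN2-xTB. Between the partners, the pyrazolide has given up charge at the saddle point, and the substrate has taken up charge at the saddle point.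

The new bond comes next, and the saddle point shows C2-N8 with a bond order of 0.33 at the saddle. The computed structures place C2-N8 at 1.41 Å in the path's last minimum and C2-N8 at 2.07 Å at the transition state. The forecast of 1.85 Å for C2-N8 is 0.22 Å shorter than the calculated value.

For the breaking bond, the saddle point shows C2-Cl3 with a bond order of 0.90. The optimised structures have a C2-Cl3 length of 1.74 Å in the path's first minimum and C2-Cl3 at 1.79 Å at the saddle point. The guess of 2.12 Å for C2-Cl3 is 0.33 Å longer than the calculated value. The potential approximates ωB97M-V/def2-TZVPD. One shift fitted to DFT on like steps lowered the energy of the saddle point by three tenths of a kcal/mol.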